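`CO[C@@H:7]1[CH:2]=[C:3](C(F)(F)F)[O:9]1`

What does it do to this ring opening if the group on C7 is methoxy and not fluoro?

Start with the bonds, and read them off the drawn step of the methoxy member, `CO[C@@H:7]1[CH:2]=[C:3](C(F)(F)F)[O:9]1>>CO/[CH:7]=[CH:2]/[C:3](C(F)(F)F)=[O:9]`. O9-C7 breaks, and it is the one bond that goes altogether. No new bond forms between atoms that were apart. Around the ring the others rearrange: O9-C3 rises to a double bond, C2-C7 rises to a double bond, and C3-C2 drops to a single bond. The ring is gone in the product and an open chain stands in its place, with the trifluoromethyl group still on C3. The fluoro member, `FC(F)(F)[C:3]1=[CH:2][C@@H:7](F)[O:9]1>>FC(F)(F)[C:3](/[CH:2]=[CH:7]/F)=[O:9]`, differs in one group and in nothing else.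

Now place that group. It sits on C7, directly on an atom that loses a bond, and C7 is also one end of the new double bond to C2. Three questions are open. What happens to the barrier? Does O9-C7 look different at the saddle point of the two members? Where does each step end?

Take the barrier. Barriers are counted from the reactant at its lowest located minimum; unless something else is named they are given in electronic energy, in the gas phase, at ωB97M-V/def2-TZVP//B3LYP-D3(BJ)/def2-SVP. For this pair, going from the fluoro member to the methoxy member lowers the barrier in electronic energy above the reactant at its lowest located minimum at ωB97M-V/def2-TZVP//B3LYP-D3(BJ)/def2-SVP in the gas phase by 9.2 kcal/mol, from 20.5 kcal/mol to 11.3 kcal/mol.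

Now the saddle points, bond by bond. Bond orders are Wiberg bond orders in the IAO basis, at B3LYP-D3(BJ)/def2-SVP. The bond to ask about is O9-C7, attached to the atom that carries the changed group. How long is it at the transition state, and how much of its change in bond order has it made? The two members are about the same in the O9-C7 distance and the share of its change in bond order that O9-C7 has made, all at the transition state. And where on the path does the saddle point stand? The transition state is central in both members.

Then the far end of the step: where does each open chain lie relative to its ring? The reaction energy in electronic energy between the separate, relaxed molecules of the two sides at ωB97M-V/def2-TZVP//B3LYP-D3(BJ)/def2-SVP in the gas phase for the fluoro member, -22.8 kcal/mol, is higher than that for the methoxy member, -27.5 kcal/mol.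

Last, how far does the effect on the barrier hang on the level of theory? The barrier in electronic energy above the reactant at its lowest located minimum at B3LYP-D3(BJ)/def2-SVP in the gas phase for the methoxy member, 8.6 kcal/mol, is lower than that for the fluoro member, 17.7 kcal/mol.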